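Look at what has to happen in `FC(F)[C:4]([S:8][CH2:9][CH:7]=[CH2:2])=[CH2:3]>>FC(F)[C:4](=[S:8])[CH2:3][CH2:2][CH:7]=[CH2:9]`: C3-C2 has to be made, and S8-C9 has to be broken. The step drawn here, read from left to right, is a Claisen-type [3,3]-sigmatropic rearrangement of an allyl vinyl or allyl aryl ether, sulfide or amine.

What is the molecule on the left? It is the open-chain sulfide `[CH2:2]=[CH:7][CH2:9][S:8][C:4](=[CH2:3])C(F)F`, with S8 bonded to two carbons, C4 and C9. C4 is an alkene carbon, and its double bond runs to C3, a methylene end bearing two hydrogens. What else sits on C4? A difluoromethyl group, one carbon bearing two fluorines and one hydrogen, and this is the one substituent on the reacting atoms. On the other side of sulfur, C9 is a methylene carbon bearing two hydrogens, and it is joined to C7, which bears one hydrogen. C7 is doubly bonded to C2, a second methylene end. Count the reacting atoms along the chain: C3, C4, S8, C9, C7, C2. The two ends of that chain, C3 and C2, are the atoms that have to meet. At the saddle point these reacting atoms form a ring of six atoms, in the shape of a chair.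

What changes besides the two bonds you started with? C4-S8 rises to a double bond, and C9-C7 rises to a double bond. C3-C4 drops to a single bond, and C7-C2 drops to a single bond.

And what is new in the product, `[CH2:9]=[CH:7][CH2:2][CH2:3][C:4](=[S:8])C(F)F`? It is a thioketone: C4 now bears sulfur by a double bond, alongside the difluoromethyl group and C3. C3 and C2 are now two linked methylene carbons, and C7 and C9 are the new alkene, with C9 a methylene end.

On geometries from B3LYP-D3(BJ)/def2-SVP throughout: electronic energies in the gas phase, with barriers from the reactant at its lowest located minimum. Between B3LYP-D3(BJ)/def2-SVP and B3LYP-D3(BJ)/def2-TZVP this step's barrier moves by +1.4 kcal/mol: from 16.9 kcal/mol to 18.3 kcal/mol. The 2,091 steps of its class computed alike show -1.3 kcal/mol in the median for that change, eight of ten between -2.2 kcal/mol and -0.1 kcal/mol: this step lies over the upper end of that span. Add the class's median to a barrier at B3LYP-D3(BJ)/def2-SVP: in eight of ten or more of these steps the sum lay within 1.2 kcal/mol of the barrier at B3LYP-D3(BJ)/def2-TZVP; on a next step of the class allow for as much. Held against this step: the sum, 15.6 kcal/mol, lies 2.7 kcal/mol from the barrier at B3LYP-D3(BJ)/def2-TZVP, 18.3 kcal/mol: outside the allowance.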